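How does a single step turn the open chain `C#C[CH2:3][O+:6]=[CH-:8]` into the epoxide `C#C[C@@H:3]1[O:6][CH2:8]1`, when both a hydrogen and a carbon-carbon bond have to arrive at the same carbon?

The drawn structures set the task. In the reactant, C3 carries an ethynyl group, the hydrogen H3 and the oxygen O6, and O6 is drawn with a double bond to the terminal carbon C8, with a formal positive charge on O6 and a formal negative charge on C8. In the product, C3, O6 and C8 make up a three-membered ring, the ethynyl group remains on C3, and the former H3 sits on C8. Three events are therefore required: C3-H3 breaks, C8-H3 forms, and C3-C8 forms. The reacting atoms C3, H3 and C8 themselves form a ring of three atoms at the transition state. What remains open is how far each of the three bonds has changed at that point, and what the step costs.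

Bond orders (Wiberg, IAO basis) and IAO charges are ours, at B3LYP-D3(BJ)/def2-SVP on the geometries of the data set of Grambow, Pattanaik and Green, as is any energy named at that level. The saddle point and the energies at B97-D3/def2-mSVP are that set's own: electronic energies in the gas phase, each side as the set optimised it. The set checked that the motion of the imaginary mode fits the bonds that change, and it reports no path followed down from the saddle point. In the set the step runs the other way round, from the side told here as the product; the barrier at the set's level is counted from the set's own energies of the saddle point and of the side told here as the reactant.

The optimised saddle point shows 1.17 Å for C3-H3 and 1.66 Å for C8-H3 and 1.94 Å for C3-C8 at the transition state. For scale, the hydrogen is held by C3-H3 at 1.10 Å in the reactant. In the epoxide the two new bonds are C8-H3 at 1.09 Å in the product and C3-C8 at 1.48 Å. Which of the two bonds to H3 has changed further? On this point, C3-H3 and C8-H3 are about equally far along at the transition state. In terms of shares, C3-H3 stands at 23% of its change in bond order at the transition state, and C8-H3 stands at 19% of its change in bond order. For the ring-closing bond, C3-C8 stands at 22% of its change in bond order. The bond orders say of the whole set that on average the three forming and breaking bonds stand at 21% of their change in bond order, and this is an early transition state.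

Does charge build up on the carbon that gives up the hydrogen? The calculation assigns C3 with a charge of -0.10 e in the reactant and C3 with a charge of -0.01 e at the transition state.

How high is the climb, then? The data set's energies yield a barrier above the reactant that comes to 37.2 kcal/mol. How do the two sides compare? Ring closure comes with a reaction energy of -46.3 kcal/mol. Reopening the epoxide by the way back has to meet a reverse barrier of 83.5 kcal/mol above the product.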